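How high is the barrier to turning the amide in each of these two molecules? Take compound P first, `CN(S(=O)(c1c(F)c(c(c(c1F)F)F)F)=O)[CH2:1][C:4]([N:5]([c:6]1ccc(c(c1)O)C(=O)O)[CH2:2][C@@H]1OCCC1)=[O:3]`, and then compound Q, `[C:7](C)([N:13]([CH2:11][C:8](=O)[NH2:9])[c:12]1c2sc(NC(c3ccc(F)cc3)=O)nc2c(OC)cc1)=[O:10]`. In each the step is a rotation about the carbon-nitrogen bond in an N-aryl amide. In each drawing the amide nitrogen holds the carbonyl carbon, a methylene and a carbon of an aromatic ring. Both geometries and energies stem from a neural network potential, OrbMol v2. What differs lies around that shared core. In compound P the axis is C4-N5, and C4 carries the methylene C1, which leads to a sulfonamide nitrogen with a methyl and a pentafluorophenyl sulfonyl group. N5 holds C2, a methylene on a tetrahydrofuran ring, and C6 of a benzene ring bearing hydroxyl and carboxylic acid groups. In compound Q the axis is C7-N13, and C7 carries a methyl. N13 holds C11, a methylene leading to the primary amide carbon C8, and C12 of a benzothiazole with a methoxy group on its benzene ring and a fluorobenzoyl amino group on its thiazole ring. H9 sits on the nitrogen of that primary amide, and O10 is the carbonyl oxygen on C7. The potential was built to copy ωB97M-V with def2-TZVPD. To read each turn, follow which nitrogen substituent shares a side with the carbonyl oxygen. Counting starts at the starting minimum, in gas-phase electronic energy. The calculation shows a climb of 11.7 kcal/mol to the saddle point for compound P. One starting conformer of each molecule was followed. The side of O3 of compound P is held by C2 in the form it leaves and by C6 in the form it reaches. At the saddle point C4-N5 of compound P comes to 1.43 Å; it is 1.36 Å in the form it leaves and 1.37 Å in the form it reaches. A turn about C1-C4 of compound P comes with the motion. The group joined through N5-C6 of compound P turns as well. End minus start of compound P is 0.9 kcal/mol, too little to call one the lower. Now turn to the second drawing and its pair of atoms to watch. In the form it leaves C11 of compound Q stands on the side of O10, and in the form it reaches C12 does. C7-N13 of compound Q moves from 1.37 Å through 1.44 Å at the transition state to 1.39 Å. The contact H9···O10 of compound Q reads 2.0 Å in the transition state, against 2.1 Å in the form it leaves and 3.5 Å in the form it reaches. C11-C8 of compound Q turns as well on the way. The path here crosses a 19.4 kcal/mol barrier for compound Q. The second minimum of compound Q sits 6.1 kcal/mol above the first. A single way over the top was computed per molecule, and others may exist. Set the two side by side. Compound Q has the higher barrier, 7.7 kcal/mol above that of compound P. Look back at the drawings, where C4 bears a methylene chain and C7 a methyl. These are different molecules, so a gap in barrier need not come from the axis alone.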